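In `CCC[Se:2]CCC.C[C:4](=[O:8])[O:1][OH:9]>>CCC[Se:2](CCC)=[O:9].C[C:4]([OH:8])=[O:1]`, Se2-O9 and H9-O8 have to be made while O9-H9 and O9-O1 have to be broken, so what is each molecule, and what stands at those atoms?

The step drawn here, read from left to right, is an oxidation of a selenide to the selenoxide by a peracid.

Let us take the molecules one at a time. On the left, `CCC[Se:2]CCC` is dipropyl selenide: Se2 has two neighbours, the end carbons of two propyl chains, and carries no oxygen. Its partner `C[C:4](=[O:8])[O:1][OH:9]` is the peracid, peracetic acid. There C4 bears a methyl group, has a double bond to O8 and a single bond to O1, and O1 leads on to O9, the oxygen that carries H9.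

On the right, `CCC[Se:2](CCC)=[O:9]` is the selenoxide. Se2 now has three neighbours, the two propyl carbons and O9, and the new bond to O9 is drawn double. O9 began with two neighbours, O1 and H9, and ends with Se2 alone. The other product, `C[C:4]([OH:8])=[O:1]`, is acetic acid, with the former H9 on O8. At C4, the C4-O8 bond drops to a single bond and O1-C4 rises to a double bond, which leaves O1 as the carbonyl oxygen, bonded to C4 alone.

Reaction energies are differences between the separate, relaxed molecules of the two sides; both levels are run on one set of geometries, from B3LYP-D3(BJ)/def2-SVP; electronic energies in the gas phase are used throughout. This step's reaction energy reads -25.7 kcal/mol at B3LYP-D3(BJ)/def2-SVP and -29.7 kcal/mol at ωB97M-V/def2-TZVP, a shift of -4.0 kcal/mol. Among the 36 steps counted for this class, the shift has its median at -5.4 kcal/mol; -6.0 kcal/mol to -4.1 kcal/mol holds eight of ten; among those counted, this step lies over that span. As to a further step of the class, the estimate of the reaction energy at ωB97M-V/def2-TZVP is the value at B3LYP-D3(BJ)/def2-SVP less 5.4 kcal/mol, allowing 1.3 kcal/mol, that span's farthest reach from its median; such a margin covers the move from one level to the other and says nothing of the error left at the second. Worked on this step, -25.7 kcal/mol less 5.4 kcal/mol makes -31.1 kcal/mol, where ωB97M-V/def2-TZVP gives -29.7 kcal/mol; 1.4 kcal/mol apart, outside the margin.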